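For the step `C=[CH:7]C.[H]/N=[C:9](/C)[N:5](N)N>>[H]/N=[C:9](/C)[C:7](=C)C.N[NH:5]N`, how far apart are the barriers from two kinds of calculation on one set of geometries, does the step go with its class, and what allowance does a next step of that class need? A carbon-carbon bond forms, a hydrogen-nitrogen bond forms, a carbon-hydrogen bond breaks and a carbon-nitrogen bond breaks: this pattern the step shares with the other members of its class, steps that start from two molecules, all from a public data set, all recomputed alike. Of a structure only the changing bonds, and which of them have an atom in common, decide on membership; 10 non-hydrogen atoms is the largest member's size. C7 of propene is the inner alkene carbon: it carries H7, a methyl group and a double bond to a methylene end. C9 of the partner is an imine carbon, with a methyl group of its own and a double bond to a nitrogen that bears one hydrogen. Its third bond runs to N5, and N5 bears two amino groups, which makes it the central nitrogen of a chain of three nitrogens. Of the four reacting atoms, C7 and C9 are carbons, N5 is a nitrogen and H7 is the one hydrogen. C7-H7 breaks and N5-C9 breaks; C9-C7 forms and N5-H7 forms. At the saddle point C9, C7, H7 and N5 make up a ring of four atoms. In `[H]/N=[C:9](/C)[C:7](=C)C` C7 bears C9 in place of H7, which joins the imine carbon directly to the alkene carbon, and in triazane, `N[NH:5]N`, N5 bears the former H7 in place of C9. Gas phase, electronic energies, barriers from the separated molecules; the geometries come from B3LYP-D3(BJ)/def2-SVP. This step's barrier is 73.8 kcal/mol at B3LYP-D3(BJ)/def2-SVP and 77.8 kcal/mol at ωB97M-V/def2-TZVP: it moves by +4.0 kcal/mol. Among the 130 steps of its class computed alike the median move is +4.6 kcal/mol; between +3.1 kcal/mol and +6.4 kcal/mol lie eight of ten: this step lies inside that span. For a next step computed alike expect the barrier at ωB97M-V/def2-TZVP within 1.8 kcal/mol of its barrier at B3LYP-D3(BJ)/def2-SVP plus the class's median: eight of ten or more of the counted steps lay inside. This step's own barriers, 73.8 kcal/mol at B3LYP-D3(BJ)/def2-SVP and 77.8 kcal/mol at ωB97M-V/def2-TZVP, differ by 4.0 kcal/mol; once the median is added the distance is 0.6 kcal/mol (the sum: 78.4 kcal/mol): within the allowance. This step belongs to the 130 steps counted.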